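How does this azine ring take up the alkene, bond by bond?

Let us start at the reactant end of the path, with the two molecules as they stand on the left of the arrow, and read the whole step from there: `C[c:10]1[n:1][n:3][cH:6][n:11][n:7]1.C/[CH:2]=[CH:4]/[N+](=O)[O-]>>C[C@@:10]12[N:1]=[N:3][C@@H:6]([N:11]=[N:7]1)[C@@H:2](C)[C@@H:4]2[N+](=O)[O-]`. The step drawn here, read from left to right, is a Diels-Alder reaction of an azine with an alkene.

The azine ring has six atoms, four of them nitrogen and two of them carbon. Going round it from C10, which carries the methyl group, you meet N1, N3, then C6, which carries a hydrogen, then N11 and N7, and N7 is bonded back to C10. In the alkene, C2 carries a methyl group, C4 carries the nitro group, and a double bond joins C2 and C4.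

Now compare the right of the arrow. C10-C4 forms. C6-C2 forms. Those are the two new bonds, and they join the ring carbons to the alkene carbons. In the product, C10 and C6 are linked by three bridges: N1 and N3, N11 and N7, C4 and C2. C4-C2 drops to a single bond. N1-N3 rises to a double bond, and N7-N11 rises to a double bond. C10-N1, C10-N7, N3-C6 and N11-C6 each drop to a single bond. The methyl group stays on C10 and the nitro group stays on C4, so those two substituted carbons end up as neighbours.

The drawing leaves several things open. Where on the path does the transition state lie? How high is it? In how many stages does the path run? And do the two new bonds change together or one after the other?

Two conventions serve for all that comes next. The level is B3LYP-D3(BJ)/def2-SVP in the gas phase and the energies are given in electronic energy, unless something else is named; a barrier is counted from the complex of the two partners. Bond orders are Wiberg bond orders in the IAO basis and charges are IAO charges.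

Look now at the gap between C10 and C4 and the gap between C6 and C2, the two places where the new bonds appear. In the calculation, 23% into the stretch of the path in which the bonds change, the electronic energy at B3LYP-D3(BJ)/def2-SVP in the gas phase stands at 13.5 kcal/mol above the complex of the two partners; C10-C4 is 2.47 Å long (bond order 0.11), C6-C2 is 2.39 Å long (0.13).

Move on to the top of the climb and ask where it stands on the path. The transition state lies at 53% of the stretch of the path in which the bonds change. To pass that point the two partners have to cross a barrier in electronic energy above the complex of the two partners at B3LYP-D3(BJ)/def2-SVP in the gas phase that comes to 20.4 kcal/mol. Beside that stands a barrier in electronic energy above the complex of the two partners at ωB97M-V/def2-TZVP//B3LYP-D3(BJ)/def2-SVP in the gas phase that comes to 22.5 kcal/mol.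

What about the position of that saddle point? Judged by how far the bond changes have come, the transition state is central. And the shape of the whole path? The path has a single stage.

Now take the two new bonds, each on its own. Do they change together or one after the other? C10-C4 reaches half of its change at 62% of the stretch of the path in which the bonds change, and C6-C2 reaches half of its change at 57% of that stretch.

Past the top of the climb, look again at the same two gaps between the ring carbons and the alkene carbons. The calculation finds that 74% into the stretch of the path in which the bonds change, the electronic energy at B3LYP-D3(BJ)/def2-SVP in the gas phase stands at 13.3 kcal/mol above the complex of the two partners; C10-C4 is 1.99 Å long (bond order 0.61), C6-C2 is 1.82 Å long (0.70). At 74% of that stretch the path is not yet at its end: the energy there lies 23.7 kcal/mol above the minimum at the product end of the path. The calculation gives a reaction energy of -10.4 kcal/mol in electronic energy between the minima at the two ends of the path at B3LYP-D3(BJ)/def2-SVP in the gas phase. B3LYP-D3(BJ)/def2-SVP puts this step's reaction energy too high: on the same geometries ωB97M-V/def2-TZVP gives -16.3 kcal/mol.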